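`[CH:2]#[N+:6][CH2-:7].C[Si](C)(C)CC[C:4]#[CH:3]>>C[Si](C)(C)CC[C:4]1=[CH:3][CH2:7][N:6]=[CH:2]1`

`[CH:2]#[N+:6][CH2-:7].c1ccc(CC[C:4]#[CH:3])cc1>>c1ccc(CC[C:4]2=[CH:3][CH2:7][N:6]=[CH:2]2)cc1`

One class holds both reactions shown: taken from left to right as drawn, either one is a 1,3-dipolar cycloaddition of a nitrile ylide to an alkyne.

The (trimethylsilyl)methyl member and the benzyl member differ in a single group: (trimethylsilyl)methyl in the one, benzyl in the other. On the left-hand side of each reaction stand two molecules, a nitrile ylide and an alkyne with a terminal hydrogen on C3. The ylide links C2 to N6 by a triple bond and N6 to C7 by a single bond, with a formal positive charge on N6 and a formal negative charge on C7. In the alkyne, C4 and C3 share a triple bond. The right-hand side of each reaction holds one molecule, built around a five-membered ring. Its ring atoms, in sequence, are C2, C4, C3, C7 and N6. Two new bonds stand there, C2-C4 and C7-C3. None of the bonds of the left-hand side is gone: C4-C3 is a double bond on the right-hand side, the carbon-nitrogen triple bond of the ylide is drawn there as a double bond, and the formal charges are absent. The changed group sits further off than the atoms next to C4: on each side, one methylene carbon stands between the group and C4.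

The four numbers rest on the structures optimised at B3LYP-D3(BJ)/def2-SVP; the four reaction energies are electronic energies, computed for the gas phase; right-hand side less left-hand side, taken between the separate, relaxed molecules of the two sides: that is either member's reaction energy; two reaction energies within 1.0 kcal/mol of each other are too close to call; otherwise the more negative one is named as the lower.

The (trimethylsilyl)methyl member has a reaction energy of -92.2 kcal/mol at B3LYP-D3(BJ)/def2-SVP, the benzyl member one of -92.8 kcal/mol: too close to call, the difference being 0.6 kcal/mol.

At B3LYP-D3(BJ)/def2-TZVP the reaction energy of the (trimethylsilyl)methyl member is -86.3 kcal/mol and that of the benzyl member -87.4 kcal/mol; the benzyl member's reaction energy is the lower of the two, by 1.1 kcal/mol.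

The difference, the benzyl member's reaction energy less the (trimethylsilyl)methyl member's, is itself a reaction energy: that of a formal exchange, the benzyl member's reaction run forwards and the (trimethylsilyl)methyl member's run backwards.

As the level changes, the (trimethylsilyl)methyl member's reaction energy shifts by +5.9 kcal/mol, the benzyl member's by +5.4 kcal/mol; that takes the difference from -0.6 kcal/mol to -1.1 kcal/mol: a change of 0.5 kcal/mol.

From 305 reactions of this class 330 pairs were formed and counted: signs aside, the median is 5.7 kcal/mol for a reaction energy's shift and 0.3 kcal/mol for a difference's change, and 0.6 kcal/mol bounds the change in eight pairs out of ten; 193 pairs can be ranked at B3LYP-D3(BJ)/def2-SVP, and at B3LYP-D3(BJ)/def2-TZVP the ranking is unchanged in 174, reversed in none and lost, as too close, in 19; this pair is one of the pairs counted for the class.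

Looking ahead to the next pair of this class, the difference at B3LYP-D3(BJ)/def2-SVP serves as the estimate at B3LYP-D3(BJ)/def2-TZVP, to within 0.6 kcal/mol eight times out of ten; of the 193 ranked pairs the ranking survives in 174; for a single reaction energy the median shift is 5.7 kcal/mol: at least twice a difference's 0.3 kcal/mol; the accuracy of either level is not what these counts test.

In this pair the difference changes by 0.5 kcal/mol, within the rule's 0.6 kcal/mol; the call is too close at B3LYP-D3(BJ)/def2-SVP; at B3LYP-D3(BJ)/def2-TZVP the lower reaction energy belongs to the benzyl member.

How often such an estimate holds was counted on some computed cases of the class; for further cases it may hold less often.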